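`C[C:6](=[O:9])[CH:3]=[C:8]=[O:2].c1csc([C:4]#[CH:5])c1>>C[c:6]1[o:9][cH:5][c:4](-c2cccs2)[c:8](=[O:2])[cH:3]1`

`C[C:6](=[O:9])[CH:3]=[C:8]=[O:2].FC(F)(F)[C:4]#[CH:5]>>C[c:6]1[o:9][cH:5][c:4](C(F)(F)F)[c:8](=[O:2])[cH:3]1`

The two reactions drawn here belong to one class: read from left to right, each is a [4+2] cycloaddition of an alpha-oxoketene with an alkyne to a 4H-pyran-4-one.

The alpha-oxoketene is the same molecule in the 2-thienyl member and the trifluoromethyl member: the carbonyl carbon C6 carries a methyl group and a double bond to O9, and it is joined through C3, which bears a hydrogen, to the ketene carbon C8, which is double-bonded to O2. Its partner in each member is a terminal alkyne with the triple bond C5-C4, and C5 bears a hydrogen. Two bonds form in each reaction: O9-C5 and C8-C4. No pair of bonded atoms comes apart. C6-C3 rises to a double bond, while O9-C6 and C3-C8 each drop to a single bond, and C5-C4 becomes a double bond. The one changed group sits on C4, an atom that gains a bond through C8-C4. In the 2-thienyl member this group is a five-membered ring with one sulfur atom, attached through the ring carbon next to sulfur. In the trifluoromethyl member it is a carbon bearing three fluorine atoms. Each product holds one six-membered ring with one oxygen atom in it. Around that ring run O9, C5, C4, C8, C3 and C6, with the methyl group on C6, the changed group on C4, and O2 as the carbonyl oxygen on C8.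

Electronic energy and the level B3LYP-D3(BJ)/def2-SVP apply to every barrier here; no lower barrier is named where the two lie within 1.0 kcal/mol; the energies in both media rest on the geometries optimised in the gas phase; the zero of both barriers is the separated molecules. For the 2-thienyl member the barrier in the gas phase is 17.9 kcal/mol, for the trifluoromethyl member it is 13.8 kcal/mol; the trifluoromethyl member's is the lower by 4.1 kcal/mol. In a conductor-like polarizable continuum model of toluene the calculation gives 19.6 kcal/mol for the 2-thienyl member and 15.2 kcal/mol for the trifluoromethyl member, a gap of 4.4 kcal/mol with the trifluoromethyl member as the lower. With the change of medium the 2-thienyl member's barrier moves by +1.7 kcal/mol and the trifluoromethyl member's by +1.4 kcal/mol; the trifluoromethyl member's barrier less the 2-thienyl member's makes a gap of -4.1 kcal/mol before the change and of -4.4 kcal/mol after, a move of 0.3 kcal/mol. Over 299 counted pairs, made of 216 reactions of this class, the median size of a barrier's move is 1.4 kcal/mol, that of a gap's move 0.2 kcal/mol; 0.4 kcal/mol or less is the move of eight gaps in ten; of the 196 pairs whose gap is called in the gas phase, the order in the conductor-like model of toluene is the same in 181, the reverse in none and too close to call in 15; the count takes in this pair too. When a further pair of the class is taken up, the estimate of the gap in the conductor-like model of toluene is the gap in the gas phase, to within 0.4 kcal/mol in eight cases of ten; against a gap's 0.2 kcal/mol, a barrier's own median move is 1.4 kcal/mol: twice as much or more; how true the continuum model is lies outside these numbers. This pair's gap moves by 0.3 kcal/mol, within the allowance of 0.4 kcal/mol; the pair's order holds: the trifluoromethyl member has the lower barrier in the gas phase and in the conductor-like model of toluene.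

How often such an estimate holds was counted on some computed cases of the class; for further cases it may hold less often.

B3LYP-D3(BJ)/def2-SVP puts the gas-phase barriers too low: on the same geometries ωB97M-V/def2-TZVP gives 25.9 kcal/mol for the 2-thienyl member and 21.4 kcal/mol for the trifluoromethyl member.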